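`CCC[C:1](=[C:4]=[O:7])[C:6](C)=[O:2].CO[C:8]#[CH:3]>>CCC[c:1]1[c:4](=[O:7])[cH:3][c:8](OC)[o:2][c:6]1C`

`CCC[C:1](=[C:4]=[O:7])[C:6](C)=[O:2].C[C:8]#[CH:3]>>CCC[c:1]1[c:4](=[O:7])[cH:3][c:8](C)[o:2][c:6]1C`

The two reactions drawn here belong to one class: read from left to right, each is a [4+2] cycloaddition of an alpha-oxoketene with an alkyne to a 4H-pyran-4-one.

In both reactions the alpha-oxoketene is the same molecule: C1 bears a propyl chain, is doubly bonded to the ketene carbon C4, which holds O7, and is singly bonded to C6, the carbon of an acetyl group whose carbonyl oxygen is O2. The partner in both is a terminal alkyne, with the triple bond C8-C3 and a hydrogen on C3. Two bonds form: O2-C8 joins the acetyl oxygen to the substituted alkyne carbon, and C4-C3 joins the ketene carbon to the terminal alkyne carbon. None of the existing bonds breaks outright. O2-C6 drops to a single bond, C1-C4 drops to a single bond, C6-C1 rises to a double bond, and C8-C3 drops to a double bond. The one group that is changed stands on C8: the methoxy member has a methoxy group there, bonded through its oxygen, and the methyl member has a methyl group. C8 gains a bond, and the changed group sits directly on it. Each product is a six-membered ring containing one oxygen atom, with a ring carbonyl group opposite that oxygen. The changed group stays on a ring carbon next to the ring oxygen.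

Electronic energy and the level B3LYP-D3(BJ)/def2-SVP apply to every barrier here; each structure is the one optimised in the gas phase, with the solvent model added by a single-point calculation; two barriers that lie 1.0 kcal/mol or less apart count as too close to call; the zero of both barriers is the separated molecules. The methoxy member's barrier stands at 7.2 kcal/mol and the methyl member's at 16.2 kcal/mol in the gas phase; the gap is 9.0 kcal/mol, and the lower barrier is the methoxy member's. In a conductor-like polarizable continuum model of toluene, the methoxy member has a barrier of 8.7 kcal/mol and the methyl member one of 17.4 kcal/mol, a gap of 8.7 kcal/mol with the methoxy member as the lower. The change from the gas phase to the conductor-like model of toluene moves the methoxy member's barrier by +1.5 kcal/mol and the methyl member's by +1.2 kcal/mol; with its sign, as the methyl member's barrier less the methoxy member's, the gap reads +9.0 kcal/mol and then +8.7 kcal/mol: a move of 0.3 kcal/mol. With 299 pairs of 216 reactions of this class counted, a gap moves by 0.2 kcal/mol in the median where a barrier moves by 1.4 kcal/mol (sizes alone), and by 0.4 kcal/mol or less in eight pairs of ten; 196 of the pairs have a gap that is called in the gas phase: in the conductor-like model of toluene the order is kept in 181 of these, turned round in none and too close to call in 15; this pair is among those counted. If a further pair of this class is in question, the gap in the gas phase carries over to the conductor-like model of toluene as it is, within 0.4 kcal/mol in eight cases of ten; a barrier by itself moves by 1.4 kcal/mol in the median, at least twice as far as a gap (0.2 kcal/mol); what is counted is what the change of medium does to a pair's gap, not the error of the continuum model. With 0.3 kcal/mol, the move of this pair's gap lies within the allowance of 0.4 kcal/mol; the pair's order holds: the methoxy member has the lower barrier in the gas phase and in the conductor-like model of toluene.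

How often such an estimate holds was counted on some computed cases of the class; for further cases it may hold less often.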